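Given `c1[cH:1][cH:4][c:6]2c(c1)CC[C@H](N2Cc1ccccc1)CNC(CC)=O.[CH3:9]>>[C:6]12=C(CC[C@@H](CNC(=O)CC)N2Cc2ccccc2)C=C[CH:1][C@@H:4]1[CH3:9]`, the forecaster thought of the ring's aromatic stabilisation as the main electronic cost of the step. In kind, the step is an attack of a small carbon radical at a carbon of a six-membered aromatic ring. As drawn, C4 carries a hydrogen and stands in the ring between C1 and C6, and C6 bears the ring nitrogen, which also carries the benzyl group. The one bond that forms is C4-C9, and no bond breaks. In the product C4 bears the methyl group and a hydrogen, the unpaired electron is drawn on C1, and C1-C4 and C4-C6 are drawn as single bonds.

The forecaster reasoned that the new sigma bond and the delocalisation of the resulting radical would repay part of that cost. The methyl radical was thought to be small and nearly neutral in polarity, so the amino substituent should do little to accelerate the attack. The nitrogen lone pair might give the transition state a slight electronic benefit. The forecaster expected the neighbouring nitrogen and its benzyl group to exact a small penalty, and it judged that penalty and that benefit to roughly cancel. The electronic barrier should therefore resemble that of a methyl radical adding to a simple benzene ring. The forecaster argued that joining two separated species into one would cost much translational and rotational entropy, and that this cost would come on top of the electronic barrier in the free energy. Because the addition should release energy in electronic terms, the forecaster expected a fairly early transition state. The forecaster judged that disrupting the ring would keep that structure from being extremely open. The forecaster pictured C4-C9 as a bond stretched beyond a normal single bond.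

Turning to the calculation, the scale is gas-phase free energy (low modes after Grimme, 1 atm and 298 K), from the isolated molecules. The neural network potential OrbMol v2 supplied energies and geometries. The addition of the methyl radical to the substrate has a barrier that comes to 18.8 kcal/mol. The blind guess of 16.5 kcal/mol for the barrier proved 2.3 kcal/mol too low. The overall step carries a reaction energy of -4.5 kcal/mol between the separate, relaxed molecules of both sides. The barrier comes from a single initial conformer.

Now the ring bonds around C4. The substrate shows C1-C4 at 1.38 Å at the start of the path and C4-C6 measuring 1.40 Å at the path's reactant end. Next come C1-C4 measuring 1.41 Å at the saddle and C4-C6 measuring 1.43 Å in the transition state. The ring then shows a C1-C4 length of 1.50 Å in the path's last minimum and C4-C6 measuring 1.51 Å at the path's product end, along with C4-C9 of length 1.55 Å in the path's last minimum. The remaining distance is that of the forming bond, with C4-C9 of length 2.18 Å at the saddle point. The guess of 2.30 Å for C4-C9 was 0.12 Å too long. The potential imitates ωB97M-V with def2-TZVPD. To match DFT on steps of this kind, the energy of the separated reactants was raised by four tenths of a kcal/mol.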